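This case is best read from the ring outward. The reactant `CC(C)(C=O)[c:4]1[n:3][s:1][c:7](=O)[o:8]1` is a five-membered ring of S1, N3, C4, O8 and C7, and three of its five atoms are heteroatoms. C7 lies between S1 and O8 and carries an exocyclic carbonyl oxygen. C4 lies between N3 and O8 and bears a quaternary carbon, which in turn holds two methyl groups and a formyl group. That substituent stands next to the reacting atoms, yet none of its own bonds is drawn as changing.

The reaction as drawn is `CC(C)(C=O)[c:4]1[n:3][s:1][c:7](=O)[o:8]1>>CC(C)(C=O)[C:4]#[N+:3][S-:1].O=[C:7]=[O:8]`.

As drawn, from left to right, this step is a loss of carbon dioxide from a 1,3,4-oxathiazol-2-one to a nitrile sulfide.

Two ring bonds break, C4-O8 and S1-C7. These are the two links between the ring and the unit made of C7, O8 and the carbonyl oxygen, which leaves in the same step. C7-O8 rises to a double bond in that departing molecule. On the other side of the drawing, C4, N3 and S1 form a chain, with a triple bond between C4 and N3, a formal positive charge on N3 and a formal negative charge on S1. The bond between N3 and S1 is drawn on both sides, and the formyl group also appears unchanged on both sides.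

Two conventions apply from here on. For the energies, unless something else is named, an energy here is an electronic energy at B3LYP-D3(BJ)/def2-SVP in the gas phase, and a barrier is counted from the minimum at the reactant end of the path. For the bonds, bond orders are Wiberg bond orders in the IAO basis.

Do the two ring bonds break together or one after the other? Along the path S1-C7 lags behind C4-O8. In the calculation, the path runs in one stage.

The atoms to watch along that path are C4, O8, S1 and C7: 26% into the stretch of the path in which the bonds change, the electronic energy at B3LYP-D3(BJ)/def2-SVP in the gas phase stands at 25.8 kcal/mol above the minimum at the reactant end of the path; C4-O8 is 1.80 Å long (bond order 0.58), S1-C7 is 2.00 Å long (0.78).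

Where does the transition state lie? The transition state comes at 48% of the stretch of the path in which the bonds change. For the height of that saddle point, the calculation gives a barrier of 32.8 kcal/mol in electronic energy above the minimum at the reactant end of the path at B3LYP-D3(BJ)/def2-SVP in the gas phase. The second level in the calculation yields a barrier of 39.5 kcal/mol in electronic energy above the minimum at the reactant end of the path at ωB97M-V/def2-TZVP//B3LYP-D3(BJ)/def2-SVP in the gas phase.

How far have the two breaking bonds come at the transition state? The two breaking bonds have made 62% of their change in bond order at the transition state, on average: by that measure (under 40% early, over 60% late) it is late; where it lies on the way, in per cent of the stretch, is another measure.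

C4-O8 and S1-C7 are the bonds to look at again: 51% into the stretch of the path in which the bonds change, the electronic energy at B3LYP-D3(BJ)/def2-SVP in the gas phase stands at 32.6 kcal/mol above the minimum at the reactant end of the path; C4-O8 is 2.11 Å long (bond order 0.21), S1-C7 is 2.21 Å long (0.50).

The point at 51% of that stretch is not the path's end: its energy stands 23.2 kcal/mol above the minimum at the product end of the path. The calculation finds a reaction energy in electronic energy between the minima at the two ends of the path at B3LYP-D3(BJ)/def2-SVP in the gas phase that comes to 9.4 kcal/mol.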